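Two rings to compare, both six-membered: `C[C:2]1=[C:6](F)[CH2:1][N:7]=[N:9][CH2:4]1` for the fluoro member and `C[C:2]1=[C:6](C[Si](C)(C)C)[CH2:1][N:7]=[N:9][CH2:4]1` for the (trimethylsilyl)methyl member. Reading around the ring, C1 and C4 are methylene carbons. N7 sits on C1, N9 sits on C4, and the two nitrogens are joined by a double bond. The carbon-carbon double bond of the ring joins C6 and C2. C2 carries a methyl group in both members. C6 carries the group that varies: fluorine directly, or a methylene bearing the trimethylsilyl group.

The bonds to watch are the same in both. C1-N7 and C4-N9 break, and the two nitrogens leave as `N#N`. C1-C6 and C2-C4 rise to double bonds, while C6-C2 drops to a single bond. For the fluoro member, the diene left behind is `[CH2:4]=[C:2](C)[C:6](=[CH2:1])F`. The varied group therefore stands next to C1, one atom away from a breaking bond and on neither of them.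

What does the swap do to the barrier? The forecaster expected the density of the old alkene to spread over C1, C6, C2 and C4 in the transition state. The forecaster reasoned that the (trimethylsilyl)methyl group would donate from its carbon-silicon bond into that developing system. The forecaster thought that fluorine would pull density away from a transition state in need of electrons. The forecaster expected the (trimethylsilyl)methyl member to have the lower barrier. The forecaster reasoned that the remote position of the group would temper the gap.

Barriers are counted from the reactant at its lowest located minimum; unless something else is named they are given in electronic energy, in the gas phase, at ωB97M-V/def2-TZVP//B3LYP-D3(BJ)/def2-SVP. On the direction of the effect, the blind forecast that the (trimethylsilyl)methyl member would have the lower barrier does not hold: the barrier in electronic energy above the reactant at its lowest located minimum at ωB97M-V/def2-TZVP//B3LYP-D3(BJ)/def2-SVP in the gas phase for the (trimethylsilyl)methyl member, 15.6 kcal/mol, is higher than that for the fluoro member, 13.7 kcal/mol. The blind forecast of 1.5 kcal/mol for the gap by which the (trimethylsilyl)methyl member would lie below the other, both barriers taken in electronic energy above the reactant at its lowest located minimum at ωB97M-V/def2-TZVP//B3LYP-D3(BJ)/def2-SVP in the gas phase, came out 3.4 kcal/mol too large. The barrier in electronic energy above the reactant at its lowest located minimum at ωB97M-V/def2-TZVP//B3LYP-D3(BJ)/def2-SVP in the gas phase of the (trimethylsilyl)methyl member lies 1.9 kcal/mol above that of the fluoro member.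

Now the saddle points, one breaking bond at a time. Start with C1-N7, the bond on the carbon beside C6. C1-N7 at the transition state of the fluoro member, 1.88 Å, is longer than that bond at the transition state of the (trimethylsilyl)methyl member, 1.84 Å. Then C4-N9, on the other methylene carbon, beside C2 and its methyl group. C4-N9 at the transition state of the fluoro member, 1.80 Å, is shorter than that bond at the transition state of the (trimethylsilyl)methyl member, 1.85 Å. Within the fluoro member, C4-N9 at the transition state of the fluoro member, 1.80 Å, is shorter than C1-N7, 1.88 Å. Within the (trimethylsilyl)methyl member, C1-N7 at the transition state of the (trimethylsilyl)methyl member, 1.84 Å, and C4-N9, 1.85 Å, are about the same.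

How far has each breaking bond come? The bond orders are of Wiberg's kind, in the IAO basis, at B3LYP-D3(BJ)/def2-SVP. The two members are about the same in the share of its change in bond order that C1-N7 has made and the share of its change in bond order that C4-N9 has made, all at the transition state. For the fluoro member, C1-N7 and C4-N9 are about equally far along at the transition state of the fluoro member, and for the (trimethylsilyl)methyl member, C4-N9 and C1-N7 are about equally far along at the transition state of the (trimethylsilyl)methyl member. As for the place on the path, the transition state is early in both members.

Where does each step end? The reaction energy in electronic energy between the separate, relaxed molecules of the two sides at ωB97M-V/def2-TZVP//B3LYP-D3(BJ)/def2-SVP in the gas phase for the (trimethylsilyl)methyl member, -33.6 kcal/mol, is higher than that for the fluoro member, -38.9 kcal/mol.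

A last look, at the method behind the geometries: the barrier in electronic energy above the reactant at its lowest located minimum at B3LYP-D3(BJ)/def2-SVP in the gas phase for the fluoro member, 10.7 kcal/mol, is lower than that for the (trimethylsilyl)methyl member, 12.5 kcal/mol.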